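Bonds to make and break come straight off the drawing: `[CH3:5][OH:6].COc1cccc(C[CH:1]=[O:3])c1>>[CH2:5]=[O:6].COc1cccc(C[CH2:1][OH:3])c1`. As drawn, from left to right, this step is an uncatalysed transfer of two hydrogens from an alcohol to a carbonyl group. H5-C1 and H6-O3 form, while H5-C5 and O6-H6 break. The alcohol is methanol: C5 carries three hydrogens, H5 among them, and O6 carries H6. C5 has no carbon neighbour at all. The carbonyl partner is an aldehyde. C1 bears one hydrogen, is double-bonded to O3, and has exactly one carbon neighbour, a methylene group that links it to a benzene ring. That ring has a methoxy group meta to the methylene link. H5 passes from C5 to C1, and H6 passes from O6 to O3. On the methanol side, C5-O6 rises to a double bond, giving formaldehyde, with two hydrogens on C5 and none on O6. On the aldehyde side, C1-O3 drops to a single bond. The second product is an alcohol, with C1 a methylene carbon bearing two hydrogens and O3 a hydroxyl oxygen carrying H6. The geometries are those optimised in the gas phase, and a solvent model enters by single-point energies on them; as its zero a barrier has the separated molecules; all barriers rest on electronic energies from B3LYP-D3(BJ)/def2-SVP. This step's barrier stands at 23.1 kcal/mol in a conductor-like polarizable continuum model of acetonitrile and at 22.1 kcal/mol in the SMD (solvation model based on density) continuum model of acetonitrile; that makes a shift of -1.0 kcal/mol. Among the steps counted for the class, 249 in all, the shifts centre on a median of -0.8 kcal/mol, with eight of ten inside -1.0 kcal/mol to -0.5 kcal/mol; this step, itself counted, lies at the lower edge of that span. With a further step of the class in view, the barrier in the SMD model of acetonitrile is estimated as the one in the conductor-like model of acetonitrile less 0.8 kcal/mol; the margin on that is 0.3 kcal/mol (so far does the span reach from its median); the margin is as wide as the shift scatters in the class and says nothing of a model's accuracy. Taking this step as the case, 23.1 kcal/mol less 0.8 kcal/mol is 22.3 kcal/mol; the calculation in the SMD model of acetonitrile gives 22.1 kcal/mol, and that leaves 0.2 kcal/mol, inside the margin; had nothing been taken off, 1.0 kcal/mol would lie between the two. On the same geometries the more reliable ωB97M-V/def2-TZVP puts this step's gas-phase barrier 8.7 kcal/mol higher than B3LYP-D3(BJ)/def2-SVP does.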